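What can be read off the drawing before any number is asked for? The reactant `[N:9]#[C:8][C@@H:6]1C[C@@H]1O` is a three-membered carbon ring. One ring carbon, C6, carries a cyano group, made of C8 and N9 joined by a triple bond. The neighbouring ring carbon carries a hydroxyl group, and the third ring member is a methylene. In the product `[C-:8]#[N+:9][C@@H:6]1C[C@@H]1O` the same ring and the same hydroxyl group are still there, but the two-atom unit is turned round, so that N9 now sits on C6 with a formal positive charge and C8 is the free end with a formal negative charge. Two bonds are involved. C6-N9 forms. C6-C8 breaks. The three reacting atoms make up a ring of three atoms at the transition state.

What would one expect from that alone? The forecaster pictured C6 sliding across the triply bonded unit through one bridged arrangement, and it reasoned that the path should therefore run in a single stage. The forecaster reasoned that the two bonds would change together, since both would be held by the bridging carbon at once. The forecaster judged the reactant to be the more stable isomer, so it expected a late transition state. The forecaster thought the barrier should be high, since a strong bond from C6 to the cyano carbon would have to be disrupted.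

A sceptic needs conventions before accepting any figure. For the energies, the level is B3LYP-D3(BJ)/def2-SVP in the gas phase and the energies are given in electronic energy, unless something else is named; a barrier is counted from the minimum at the reactant end of the path. For the bonds, bond orders are Wiberg bond orders in the IAO basis and charges are IAO charges.

Where do the three atoms stand on the way up? The thing to look at is how close N9 has come to C6 while C8 is still attached: at 25% of the stretch of the path in which the bonds change the electronic energy at B3LYP-D3(BJ)/def2-SVP in the gas phase is 62.9 kcal/mol above the minimum at the reactant end of the path, with C6-N9 at 1.94 Å (bond order 0.28), C6-C8 at 1.64 Å (0.77).

How high is the top of the path? The calculation gives a barrier of 64.4 kcal/mol in electronic energy above the minimum at the reactant end of the path at B3LYP-D3(BJ)/def2-SVP in the gas phase. A second level on the same geometry gives a barrier of 60.5 kcal/mol in electronic energy above the minimum at the reactant end of the path at ωB97M-V/def2-TZVP//B3LYP-D3(BJ)/def2-SVP in the gas phase. On the height, the blind forecast of 70.0 kcal/mol for the barrier in electronic energy above the minimum at the reactant end of the path at B3LYP-D3(BJ)/def2-SVP in the gas phase came out 5.6 kcal/mol too high.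

Where does that top lie along the path? On the position, the blind forecast that the transition state would be late does not hold: judged by how far the bond changes have come, the transition state is early.

Does anything interrupt the passage from one side to the other? On the shape of the path, the forecast that the path would run in one stage holds: the path has a single stage.

Which of the two bonds goes first? On the sequence, the forecast that the two bonds would change together along the path is left without a verdict here.

What remains to be checked is the product end, where the question is whether C8 has let go of C6 and N9 has taken its place: at 99% of the stretch of the path in which the bonds change the electronic energy at B3LYP-D3(BJ)/def2-SVP in the gas phase is 40.5 kcal/mol above the minimum at the reactant end of the path, with C6-N9 at 1.45 Å (bond order 0.94), C6-C8 at 2.32 Å (0.05).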